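The forecaster had before it the two drawn reactants, the drawn product, the list of bonds that change, and the method that would be applied; it had no energy, no length and no bond order from the calculation. The reactants are `CC(N)=O` and `NC=O`, and the product is `C[C@]1(N)O[C@H](N)O1`. In labelled form the step is `C[C:5](N)=[O:8].N[CH:2]=[O:7]>>C[C@@:5]1(N)[O:7][C@@H:2](N)[O:8]1`. Each reactant carries an amino group on its carbonyl carbon. C5 also bears a methyl group, whereas C2 bears a hydrogen atom. In the product the two carbon atoms and the two oxygen atoms alternate around a ring of four atoms. C5-O7 forms and O8-C2 forms. C5-O8 drops to a single bond, and C2-O7 drops to a single bond. For the names used below, partner A is `C[C:5](N)=[O:8]`, which bears C5 and O8, and partner B is `N[CH:2]=[O:7]`, which bears C2 and O7.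

The forecaster reasoned that a closure of two carbon-oxygen double bonds to such a ring would be unfavourable in orbital terms, and it expected a demanding climb for that reason. It thought that each amino nitrogen would push electron density into its carbonyl group, so that the oxygen atoms should become better nucleophiles and the carbon atoms poorer electrophiles. The forecaster judged O8 to be the better nucleophile of the two oxygen atoms, since the methyl group was thought to add donation at C5. It judged C2, with only a hydrogen atom beside its amino group, to be the more accessible and more electrophilic carbon. From this the forecaster expected O8-C2 to be the shorter of the two new contacts at the saddle point, and it expected C5-O7 to be the longer one. The amino groups were expected to stabilise positive charge building at the carbon atoms, which the forecaster thought would ease the climb without making the step easy. The forecaster assumed that the small ring and the loss of amide conjugation would make the product costly in energy. It concluded that the transition state should therefore be late, and that both new contacts should already be rather short there.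

The geometry of the saddle point comes before any energy. The reacting atoms form a ring of four atoms there, and along the path the bonds change in one stage. The optimised structure has C5-O7 at 1.83 Å at the transition state. On this distance, the forecast of 2.05 Å for C5-O7 is 0.22 Å longer than the calculated value. The other new contact is found as O8-C2 at 1.76 Å. The forecast of 1.80 Å for O8-C2 is 0.04 Å longer than the calculated value and counts as a hit.

How far the bonding has changed at this point is a question of bond orders; bond orders are Wiberg bond orders in the IAO basis and charges are IAO charges, at B3LYP-D3(BJ)/def2-SVP. In these terms C5-O7 has covered 46% of the way to its product bond order at the transition state, and O8-C2 has covered 52% of the way to its product bond order. The two former double bonds appear as C5-O8 with a bond order of 1.14 and C2-O7 with a bond order of 1.18. Regarding the place of the saddle point along the path, the blind forecast that the transition state would be late does not hold: the saddle point is central.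

The energies remain. As a convention, the level is ωB97M-V/def2-TZVP//B3LYP-D3(BJ)/def2-SVP in the gas phase and the energies are given in electronic energy, unless something else is named; a barrier is counted from the complex of the two partners. The ring product is reached with a reaction energy of 30.0 kcal/mol in electronic energy between the minima at the two ends of the path at ωB97M-V/def2-TZVP//B3LYP-D3(BJ)/def2-SVP in the gas phase. The calculation gives a barrier in electronic energy above the complex of the two partners at ωB97M-V/def2-TZVP//B3LYP-D3(BJ)/def2-SVP in the gas phase that comes to 49.2 kcal/mol. Against this figure, the blind forecast of 48.0 kcal/mol for the barrier in electronic energy above the complex of the two partners at ωB97M-V/def2-TZVP//B3LYP-D3(BJ)/def2-SVP in the gas phase lies 1.2 kcal/mol under the calculated value and counts as a hit.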